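In `C[Se@@:6](=[O:1])[C:7](C)(CC1CCC1)[CH3:9]>>C[Se:6][OH:1].C[C:7](CC1CCC1)=[CH2:9]` the drawn structures ask for one new bond and two lost ones: H9-O1 forms, H9-C9 breaks and C7-Se6 breaks. The hydrogen H9 leaves C9, a methyl carbon on the quaternary centre C7, and ends on O1, the oxygen on Se6. Se6-O1 drops to a single bond, C9-C7 rises to a double bond, and the alkene `[CH2:9]=[C:7](C)CC1CCC1` keeps a methyl group and a cyclobutylmethyl group on C7. Se6 stays with its methyl group and O1 in `C[Se]O`.

The step drawn here, read from left to right, is a selenoxide syn elimination.

The saddle point of this step and the minima on both sides were optimised at B3LYP-D3(BJ)/def2-SVP. Every other level below is a single point on those geometries. How high is the barrier at the geometry's own level, and what does each other level do to that number? Where does the reaction energy stand at each of them? The setting, unless another is named: electronic energy, B3LYP-D3(BJ)/def2-SVP, the gas phase, with a barrier measured from the reactant at its lowest located minimum.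

What does a change of level do to the barrier? Start with the name closest to that of the geometry's own level. From B3LYP-D3(BJ)/def2-SVP to B3LYP/def2-SVP//B3LYP-D3(BJ)/def2-SVP the barrier, counted from the reactant at its lowest located minimum, falls by 1.8 kcal/mol; both barriers are in electronic energy in the gas phase. With the basis set kept and another functional in its place, from B3LYP-D3(BJ)/def2-SVP to PBE0-D3(BJ)/def2-SVP//B3LYP-D3(BJ)/def2-SVP the barrier, counted from the reactant at its lowest located minimum, rises by 2.0 kcal/mol; both barriers are in electronic energy in the gas phase. On that basis set again, with another functional, from B3LYP-D3(BJ)/def2-SVP to ωB97X-D/def2-SVP//B3LYP-D3(BJ)/def2-SVP the barrier, counted from the reactant at its lowest located minimum, rises by 5.2 kcal/mol; both barriers are in electronic energy in the gas phase. Two levels remain, each with a basis set of its own. For the first of these, from B3LYP-D3(BJ)/def2-SVP to M06-2X/6-31G(d)//B3LYP-D3(BJ)/def2-SVP the barrier, counted from the reactant at its lowest located minimum, rises by 6.5 kcal/mol; both barriers are in electronic energy in the gas phase. For the second, from B3LYP-D3(BJ)/def2-SVP to ωB97M-V/def2-TZVP//B3LYP-D3(BJ)/def2-SVP the barrier, counted from the reactant at its lowest located minimum, rises by 7.8 kcal/mol; both barriers are in electronic energy in the gas phase.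

How high, then, are the barriers themselves? The step has a barrier of 17.6 kcal/mol at B3LYP-D3(BJ)/def2-SVP in the gas phase, in electronic energy, above the reactant at its lowest located minimum. In the same order of levels, the calculation gives a barrier of 15.8 kcal/mol at B3LYP/def2-SVP//B3LYP-D3(BJ)/def2-SVP in the gas phase, in electronic energy, above the reactant at its lowest located minimum. Next stands a barrier of 19.6 kcal/mol at PBE0-D3(BJ)/def2-SVP//B3LYP-D3(BJ)/def2-SVP in the gas phase, in electronic energy, above the reactant at its lowest located minimum. The saddle point then carries a barrier of 22.8 kcal/mol at ωB97X-D/def2-SVP//B3LYP-D3(BJ)/def2-SVP in the gas phase, in electronic energy, above the reactant at its lowest located minimum. The row continues with a barrier of 24.1 kcal/mol at M06-2X/6-31G(d)//B3LYP-D3(BJ)/def2-SVP in the gas phase, in electronic energy, above the reactant at its lowest located minimum. Closing it is a barrier of 25.4 kcal/mol at ωB97M-V/def2-TZVP//B3LYP-D3(BJ)/def2-SVP in the gas phase, in electronic energy, above the reactant at its lowest located minimum.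

Now the two sides of the reaction, in that same order. The step shows a reaction energy of 3.3 kcal/mol at B3LYP-D3(BJ)/def2-SVP in the gas phase, in electronic energy, between the separate, relaxed molecules of the two sides. Next stands a reaction energy of -7.0 kcal/mol at B3LYP/def2-SVP//B3LYP-D3(BJ)/def2-SVP in the gas phase, in electronic energy, between the separate, relaxed molecules of the two sides. Then comes a reaction energy of 6.7 kcal/mol at PBE0-D3(BJ)/def2-SVP//B3LYP-D3(BJ)/def2-SVP in the gas phase, in electronic energy, between the separate, relaxed molecules of the two sides. The fourth entry is a reaction energy of 2.3 kcal/mol at ωB97X-D/def2-SVP//B3LYP-D3(BJ)/def2-SVP in the gas phase, in electronic energy, between the separate, relaxed molecules of the two sides. The fifth is a reaction energy of 2.9 kcal/mol at M06-2X/6-31G(d)//B3LYP-D3(BJ)/def2-SVP in the gas phase, in electronic energy, between the separate, relaxed molecules of the two sides. Closing the row is a reaction energy of 2.3 kcal/mol at ωB97M-V/def2-TZVP//B3LYP-D3(BJ)/def2-SVP in the gas phase, in electronic energy, between the separate, relaxed molecules of the two sides.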